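`C[C:8]#[C:1][CH2:7][N@@+:5](C)(c1cc(F)cc(F)c1)[O-:3]`

The nitrogen N5 carries a formal positive charge and four different groups: the oxygen O3 with its formal negative charge, a methyl group, a phenyl ring bearing two fluorine atoms, and the methylene carbon C7. C7 is joined to the alkyne carbon C1, and C1 is triple-bonded to C8, which carries a methyl group. The reaction as drawn is `C[C:8]#[C:1][CH2:7][N@@+:5](C)(c1cc(F)cc(F)c1)[O-:3]>>C[C:8](=[C:1]=[CH2:7])[O:3][N:5](C)c1cc(F)cc(F)c1`. As drawn, from left to right, this step is a [2,3] shift of propargylamine N-oxides to O-allenyl hydroxylamines. Comparing the two sides of the arrow, C8-O3 forms and C7-N5 breaks. C1-C7 rises to a double bond, and C8-C1, a triple bond in the reactant, is a double bond in the product. In the product, O3 links C8 to N5, N5 keeps its methyl group and its ring, and neither atom carries a formal charge.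

The saddle point and the minima on both sides were optimised at B3LYP-D3(BJ)/def2-SVP in the gas phase. Every other level here is a single point on those structures. How high is the barrier of this step at each level, and what does going from the geometry's own level to another one do to it? What is the reaction energy at each of them? Here the level is B3LYP-D3(BJ)/def2-SVP in the gas phase, energies are told in electronic energy and a barrier is measured from the reactant at its lowest located minimum, save where something else is named.

The levels can be taken in turn, beginning with the other two that carry the name B3LYP. From B3LYP-D3(BJ)/def2-SVP to B3LYP/def2-SVP//B3LYP-D3(BJ)/def2-SVP the barrier, counted from the reactant at its lowest located minimum, moves by 0.3 kcal/mol: the two values count as about the same; both barriers are in electronic energy in the gas phase. The next level changes the basis set. From B3LYP-D3(BJ)/def2-SVP to B3LYP-D3(BJ)/def2-TZVP//B3LYP-D3(BJ)/def2-SVP the barrier, counted from the reactant at its lowest located minimum, moves by 1.0 kcal/mol: the two values count as about the same; both barriers are in electronic energy in the gas phase. The following two levels share a functional and differ in basis set. For the first of this pair, from B3LYP-D3(BJ)/def2-SVP to M06-2X/6-31G(d)//B3LYP-D3(BJ)/def2-SVP the barrier, counted from the reactant at its lowest located minimum, rises by 8.7 kcal/mol; both barriers are in electronic energy in the gas phase. For the second, from B3LYP-D3(BJ)/def2-SVP to M06-2X/def2-TZVP//B3LYP-D3(BJ)/def2-SVP the barrier, counted from the reactant at its lowest located minimum, rises by 9.3 kcal/mol; both barriers are in electronic energy in the gas phase. The last level brings in a further functional. From B3LYP-D3(BJ)/def2-SVP to PBE0-D3(BJ)/def2-SVP//B3LYP-D3(BJ)/def2-SVP the barrier, counted from the reactant at its lowest located minimum, rises by 2.7 kcal/mol; both barriers are in electronic energy in the gas phase.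

Now the barriers themselves, in the same order of levels, headed by the geometry's own. Keeping the structures of the saddle point and of the minima on both sides as B3LYP-D3(BJ)/def2-SVP gave them, the barrier in electronic energy above the reactant at its lowest located minimum in the gas phase is 11.5 kcal/mol at B3LYP-D3(BJ)/def2-SVP, 11.2 kcal/mol at B3LYP/def2-SVP, 12.5 kcal/mol at B3LYP-D3(BJ)/def2-TZVP, 20.2 kcal/mol at M06-2X/6-31G(d), 20.8 kcal/mol at M06-2X/def2-TZVP and 14.2 kcal/mol at PBE0-D3(BJ)/def2-SVP.

The reaction energies come in that order too. The step comes with a reaction energy that comes to -23.9 kcal/mol in electronic energy between the reactant and the product, each at its lowest located minimum at B3LYP-D3(BJ)/def2-SVP in the gas phase. Next stands a reaction energy that comes to -24.4 kcal/mol in electronic energy between the reactant and the product, each at its lowest located minimum at B3LYP/def2-SVP//B3LYP-D3(BJ)/def2-SVP in the gas phase. The following level brings a reaction energy that comes to -19.0 kcal/mol in electronic energy between the reactant and the product, each at its lowest located minimum at B3LYP-D3(BJ)/def2-TZVP//B3LYP-D3(BJ)/def2-SVP in the gas phase. Then comes a reaction energy that comes to -19.4 kcal/mol in electronic energy between the reactant and the product, each at its lowest located minimum at M06-2X/6-31G(d)//B3LYP-D3(BJ)/def2-SVP in the gas phase, and then a reaction energy that comes to -16.9 kcal/mol in electronic energy between the reactant and the product, each at its lowest located minimum at M06-2X/def2-TZVP//B3LYP-D3(BJ)/def2-SVP in the gas phase. The series closes with a reaction energy that comes to -23.7 kcal/mol in electronic energy between the reactant and the product, each at its lowest located minimum at PBE0-D3(BJ)/def2-SVP//B3LYP-D3(BJ)/def2-SVP in the gas phase.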